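How high does the barrier lie? I turn to the drawing.

`[CoH:5]<-1(<-[C-]#[O+])(<-[C-]#[O+])(<-[CH:1]([C@H]2[C@@H](N=C(O2)Cc2ccccc2)CO)=[CH2:3]1)<-[P:4](C)(C)C>>[Co:5](<-[C-]#[O+])([C@@H:1]([C@H]1[C@@H](N=C(O1)Cc1ccccc1)CO)[CH3:3])(<-[C-]#[O+])<-[P:4](C)(C)C`

Labels first. Co5 carries the hydrogen H5 and the alkene C1-C3, held side-on. C3 is the terminal methylene carbon of that alkene, and C1 is its inner carbon. C1 bears an oxazoline ring, and the ring carries a benzyl group and a hydroxymethyl group. At the end C3 is a methyl group on C1, and C1 is bonded to Co5. The drawing shows an insertion of an alkene into a cobalt-hydrogen bond that gives the branched alkyl. At the start Co5 bears trimethylphosphine and two carbon monoxide ligands. The neural network potential OrbMol v2 yielded both energies and geometries; OrbMol v2 approximates ωB97M-V/def2-TZVPD, and a small network trained at that level on similar steps corrected energies and geometries alike. On Co5, P4 starts opposite H5, and at the end it stands beside H5. At the start the alkene lies across the line from Co5 to H5, so its turn is part of the climb. C3-H5 forms, and Co5-H5 and Co5-C3 pass into an agostic contact. At the end H5 and C3 are held by Co5 in an agostic contact that is not drawn.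

The forecaster had the structures, the type of step, the method and a remark on the start, and no number. The forecaster took the metal for a saturated centre, with the alkene and the carbonyls probably in one belt and H5 on the axis opposite P4. It reasoned that turning the alkene about its hold on the metal would cost real energy, as back-donation favours the in-plane orientation, and that H5 must bend toward C3 as P4 left the axis. It judged that hydrogen moves easily, its spherical orbital bonding in several directions, and that the strong donor opposite weakens Co5-H5 somewhat. It expected the carbonyls to keep the metal fairly electron-poor, which favours transfer to the alkene, while the bulky ring on C1 added some crowding away from the moving hydrogen, and it settled on a moderate barrier. It reasoned that the new carbon-hydrogen bond would offset the lost alkene hold, with an agostic contact from the new methyl group perhaps helping, and it expected a step slightly uphill. It placed the saddle point fairly late but still metal-hydride-like, with Co5-H5 only modestly stretched.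

Gas-phase electronic energy is meant, measured from the starting form. I read an activation barrier of 9.4 kcal/mol. The barrier comes from one starting conformer. For the barrier the guess came to 11.0 kcal/mol, 1.6 kcal/mol too high. The end lies 2.3 kcal/mol above the start. On end minus start the forecaster said 2.0 kcal/mol, which is 0.3 kcal/mol too low. Zero-point energy is left out of the electronic energies, and a hydrogen moves in this step.

H5 is the atom I follow now. C3-H5 is 1.64 Å at the top and 1.16 Å at the finish. The guess for C3-H5 in the transition state, 1.68 Å, lay 0.04 Å too long. Co5-H5 reads 1.49 Å at the top, against 1.46 Å at the outset and 1.76 Å at the finish. On Co5-H5 at the transition state the forecaster named 1.52 Å, which is 0.03 Å too long. Co5-C3 goes from 2.05 Å at the outset to 2.11 Å at the top and to 2.21 Å at the finish. Then the alkene carbons. C1-C3 is 1.40 Å at the outset, 1.40 Å at the top and 1.50 Å at the finish. At the top Co5-C1 is 2.08 Å, at the finish 1.95 Å. The angles finish the geometry. The angle C1-Co5-H5 is 89° at the top, and the angle Co5-H5-C3 is 85° at the top.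

Before I stop, I note the frame. One arrangement of the ligands was computed. No other reactive group of the molecule was tried. All three points were calculated with paired spins, as a singlet. This is one step of the cycle, from a complex taken as formed. Which carbon ends on cobalt was set by the drawing and not found by the calculation.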